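The forecaster could see the drawn structures, the bonds that change, the level, the medium and what was asked, and it could see no number from the calculation. What the forecaster lacked was any measure of how hard this step would be. The step as it was shown is `Fc1ccc(/[C:6]([CH3:9])=[CH:2]/[CH:3]=[O:8])cc1>>Fc1ccc([C:6](=[CH2:9])/[CH:2]=[CH:3]\[OH:8])cc1`. The step drawn here, read from left to right, is a [1,5] sigmatropic shift of hydrogen from a methyl group, cis to the carbonyl group, to the oxygen of an enone or enal, giving a dienol.

Read the drawing from the left. C6 carries the fluorophenyl ring, the methyl carbon C9 and a double bond to C2. C2 is joined to C3, and C3 is the aldehyde carbon with its double bond to O8. H9 is one of the three hydrogens on C9. On the right the former H9 sits on O8 as a hydroxyl hydrogen, C9 is a methylene end, and the chain C9, C6, C2, C3, O8 has kept all its atoms. A synthetic chemist reads this as a hydrogen carried from one end of a five-atom chain to the other. So H9-C9 breaks and H9-O8 forms in the same step. The drawing also moves the double bonds along the chain: C9-C6 rises to a double bond, C2-C3 rises to a double bond, C6-C2 drops to a single bond and C3-O8 drops to a single bond. Nothing in the drawing carries a formal charge, and the fluorine and the ring keep their bonds on both sides.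

From there the forecaster reasoned about cost. It argued that the shift would demand heavy distortion of the chain. It pictured the methyl group rotating one hydrogen into place while the two ends of the chain bent toward each other. To the forecaster, nothing would assist the hydrogen on its way across, and that should make the climb a hard one. The forecaster thought that oxygen as the receiving end would make the shift easier than an all-carbon case, because the new H9-O8 bond would be strong. It expected the dienol to be less stable than the conjugated aldehyde, so the step should be uphill and the transition state should lie toward the product. The forecaster concluded that the geometry would be past the midpoint, with a late transition state. It guessed a value for the barrier and a length for each of H9-C9 and H9-O8.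

The calculation locates a saddle point between the two ends, with a single imaginary frequency of 1770i cm-1. H9-O8 makes up 53% of the stretching of the two forming and breaking bonds in the imaginary mode, and H9-C9 makes up 47% of the stretching of the two forming and breaking bonds in the imaginary mode.

Start with the bond that has to go. In the starting enal the methyl group has an H9-C9 distance of 1.09 Å at the reactant end of the path. At the saddle point the same pair of atoms shows an H9-C9 distance of 1.40 Å at the transition state, and the forecast of 1.40 Å for H9-C9 proved exactly right, which counts as a hit.

The oxygen end is the other side of the job. The dienol finishes with an H9-O8 distance of 0.97 Å at the product end of the path. The optimised saddle point has an H9-O8 distance of 1.24 Å at the transition state; the forecast of 1.28 Å for H9-O8 proved 0.04 Å too long, which counts as a hit.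

The bond orders are of Wiberg's kind, in the IAO basis and the charges are IAO charges, at B3LYP-D3(BJ)/def2-SVP. For the two bonds to H9, the saddle point has a bond order of 0.43 for H9-C9 at the transition state and a bond order of 0.42 for H9-O8. H9-C9 has made 55% of its change in bond order, and H9-O8 has made 51% of its change in bond order. The two forming and breaking bonds have made 53% of their change in bond order on average, with a synchronicity of 0.96 at the transition state. The blind forecast that the transition state would be late does not hold: this is a central transition state. H9-C9 and H9-O8 are about equally far along at the transition state, and along the path the bonds change in one stage.

Along the chain, the saddle point shows a bond order of 1.35 for C9-C6 at the transition state and a bond order of 1.33 for C6-C2. At the oxygen end of the chain stand a bond order of 1.42 for C2-C3 and a bond order of 1.43 for C3-O8.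

The charges complete the view of the moving atom. H9 starts with a charge of 0.17 e on H9 at the reactant end of the path and stands at a charge of 0.27 e on H9 at the transition state. C9 has a charge of -0.41 e on C9 at the reactant end of the path, then a charge of -0.46 e on C9 at the transition state. For O8 the pair is a charge of -0.40 e on O8 at the reactant end of the path, then a charge of -0.42 e on O8 at the transition state.

That leaves the energy of the step. The setting, unless another is named: electronic energy, ωB97M-V/def2-TZVP//B3LYP-D3(BJ)/def2-SVP, the gas phase, with a barrier measured from the minimum at the reactant end of the path. Between the aldehyde and the dienol the calculation has a reaction energy of 7.7 kcal/mol between the minima at the two ends of the path, in electronic energy at ωB97M-V/def2-TZVP//B3LYP-D3(BJ)/def2-SVP in the gas phase.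

Two continuum models come next. At B3LYP-D3(BJ)/def2-SVP, in electronic energy, a conductor-like polarizable continuum model of acetonitrile in place of the gas phase raises the barrier, counted from the reactant at its lowest located minimum, by 1.2 kcal/mol. At B3LYP-D3(BJ)/def2-SVP, in electronic energy, a conductor-like polarizable continuum model of toluene in place of the gas phase moves the barrier, counted from the reactant at its lowest located minimum, by 0.6 kcal/mol: the two values count as about the same.

For the barrier itself, level after level on the same structures (the saddle point and the minima on both sides, from B3LYP-D3(BJ)/def2-SVP), the barrier in electronic energy above the minimum at the reactant end of the path in the gas phase reads 26.1 kcal/mol at B3LYP-D3(BJ)/def2-SVP, 29.8 kcal/mol at B3LYP/6-31G(d), 26.8 kcal/mol at B3LYP-D3(BJ)/def2-TZVP, 24.3 kcal/mol at PBE0-D3(BJ)/def2-SVP and 27.8 kcal/mol at ωB97M-V/def2-TZVP. The blind forecast of 41.0 kcal/mol for the barrier in electronic energy above the minimum at the reactant end of the path at ωB97M-V/def2-TZVP//B3LYP-D3(BJ)/def2-SVP in the gas phase proved 13.2 kcal/mol too high.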